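Start with the drawing: `CS/[CH:2]=[CH:4]/[CH:9]=[CH2:3].C[C:1]#[C:6]C#N>>CS[C@@H:2]1[CH:4]=[CH:9][CH2:3][C:1](C)=[C:6]1C#N`. What sits on the reacting atoms? C2, at one end of the four-carbon chain, carries the methylthio group, and C3, at the other end, is a bare methylene end. Across the triple bond, C1 carries a methyl group and C6 carries the cyano group. Which bonds must form? C3-C1 and C2-C6 are the new bonds, so a six-membered ring closes. Inside the chain, C9-C4 rises to a double bond, while C3-C9 and C4-C2 each drop to a single bond; in the alkyne, C1-C6 drops from a triple to a double bond. As drawn, from left to right, this step is a Diels-Alder reaction with an alkyne as the dienophile.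

What would you expect from these structures alone? The forecaster reasoned that the sulfur lone pair would raise the occupied frontier orbital of the diene and that the cyano group would lower the empty orbital of the alkyne. The methyl group on C1 should temper that pairing slightly. The diene should also pay a small conformational cost. On those terms the barrier would lie well below that of the parent unsubstituted system. The reaction energy should be negative. The forecaster reasoned that trading pi bonds for single bonds would release energy and that lost conjugation at sulfur would trim the gain.

So how high is the barrier? The level is ωB97M-V/def2-TZVP//B3LYP-D3(BJ)/def2-SVP in the gas phase, the energies are given in electronic energy and a barrier is counted from the separated molecules, unless something else is named. The calculation gives a barrier that comes to 20.7 kcal/mol above the separated molecules, in electronic energy at ωB97M-V/def2-TZVP//B3LYP-D3(BJ)/def2-SVP in the gas phase. The blind forecast of 22.0 kcal/mol for the barrier in electronic energy above the separated molecules at ωB97M-V/def2-TZVP//B3LYP-D3(BJ)/def2-SVP in the gas phase turned out 1.3 kcal/mol too high, which counts as a hit.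

Is that the only number you can quote for this saddle point? Add the zero-point energy and you reach a barrier that comes to 22.5 kcal/mol above the separated molecules, in electronic energy with zero-point energy at ωB97M-V/def2-TZVP//B3LYP-D3(BJ)/def2-SVP in the gas phase. The enthalpy of activation is the heat that must go in, at constant pressure, to take the separated molecules up to the saddle point. For this step you find a barrier that comes to 21.5 kcal/mol above the separated molecules, in enthalpy at ωB97M-V/def2-TZVP//B3LYP-D3(BJ)/def2-SVP in the gas phase. The next kind of energy brings a barrier that comes to 35.5 kcal/mol above the separated molecules, in free energy (harmonic, 1 atm) at ωB97M-V/def2-TZVP//B3LYP-D3(BJ)/def2-SVP in the gas phase. Change the standard state and you arrive at a barrier that comes to 33.6 kcal/mol above the separated molecules, in free energy (harmonic, 1 M) at ωB97M-V/def2-TZVP//B3LYP-D3(BJ)/def2-SVP in the gas phase. Treat the low modes differently as well and you have a barrier that comes to 33.6 kcal/mol above the separated molecules, in free energy (low modes after Grimme, 1 M) at ωB97M-V/def2-TZVP//B3LYP-D3(BJ)/def2-SVP in the gas phase.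

Now keep the structures and change the method. Level after level on the same structures (the saddle point and the minima on both sides, from B3LYP-D3(BJ)/def2-SVP), the barrier in electronic energy above the separated molecules in the gas phase reads 12.3 kcal/mol at B3LYP-D3(BJ)/def2-SVP, 12.1 kcal/mol at B3LYP-D3(BJ)/6-31G(d), 15.4 kcal/mol at B3LYP-D3(BJ)/def2-TZVP, 11.0 kcal/mol at PBE0-D3(BJ)/def2-SVP and 20.7 kcal/mol at ωB97M-V/def2-TZVP. Take one shift on its own: in electronic energy in the gas phase, the change from B3LYP-D3(BJ)/def2-SVP to B3LYP-D3(BJ)/def2-TZVP//B3LYP-D3(BJ)/def2-SVP raises the barrier, counted from the separated molecules, by 3.1 kcal/mol.

What about a continuum around the molecules? At B3LYP-D3(BJ)/def2-SVP, in electronic energy, the SMD (solvation model based on density) continuum model of toluene in place of the gas phase moves the barrier, counted from the separated molecules, by 0.6 kcal/mol: the two values count as about the same.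

Where does the step lead? The path has a reaction energy of -60.5 kcal/mol between the minima at the two ends of the path, in electronic energy at ωB97M-V/def2-TZVP//B3LYP-D3(BJ)/def2-SVP in the gas phase. The two sides show a reaction energy of -64.0 kcal/mol between the separate, relaxed molecules of the two sides, in electronic energy at ωB97M-V/def2-TZVP//B3LYP-D3(BJ)/def2-SVP in the gas phase. The blind forecast of -50.0 kcal/mol for the reaction energy in electronic energy between the separate, relaxed molecules of the two sides at ωB97M-V/def2-TZVP//B3LYP-D3(BJ)/def2-SVP in the gas phase turned out 14.0 kcal/mol too high.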